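`C[C:3](O)=[O:5].C1C[CH2:6][CH2:8][NH:7]1`

Two neutral molecules are drawn. In acetic acid, C3 carries a methyl group and a hydroxyl group besides its double bond to O5. Pyrrolidine is a saturated five-membered ring of four carbons and one nitrogen: N7 carries H7 and is bonded to two ring methylene carbons, of which one is C8, and C8 is bonded on its other side to the methylene carbon C6. The reaction as drawn is `C[C:3](O)=[O:5].C1C[CH2:6][CH2:8][NH:7]1>>C[C:3](O)([OH:5])[CH2:6]CC[N:7]=[CH2:8]`.

The class of this step gathers steps that start from two molecules, drawn from a public data set and recomputed at one level, in each of which, as here, a carbon-carbon bond forms, a hydrogen-oxygen bond forms, a carbon-carbon bond breaks, a hydrogen-nitrogen bond breaks, a carbon-nitrogen single bond becomes a double bond and a carbon-oxygen double bond becomes a single bond. The sorting looks at the changing bonds and at which of them share an atom, at nothing beyond in the molecules; the members hold up to 10 non-hydrogen atoms.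

On the acid, C3-O5 drops to a single bond. H7 passes from the ring nitrogen to the carbonyl oxygen: N7-H7 breaks and O5-H7 forms. In the ring, C6-C8 breaks, so the ring opens, and C8-N7 rises to a double bond. C6, which carries two hydrogens as drawn, is the ring carbon that receives the acid carbon: C3-C6 forms, joining the two molecules by a new carbon-carbon bond. At the saddle point the reacting atoms C3, O5, H7, N7, C8 and C6 form a ring of six atoms. The product is an open chain. C3 now bears the methyl group, two hydroxyl groups and C6, and a run of three methylene carbons starting at C6 leads to N7, which bears a double bond to the methylene end C8.

One level throughout, B3LYP-D3(BJ)/def2-SVP, geometries and harmonic frequencies included; 298.15 K, ideal gases at 1 atm each; in this class two molecules meet at the saddle point; each barrier is taken from the separated molecules. Three terms lead from the electronic barrier to the free energy of activation: zero-point energy, thermal enthalpy, and minus the temperature times the entropy, each as a change. This step's barrier goes from 68.3 kcal/mol in electronic energy to 80.6 kcal/mol in free energy: by +12.3 kcal/mol. At the saddle point the two partners travel and tumble as one body; the free motion that is lost shows in the entropy term, +14.3 kcal/mol by itself. Four in five of 92 counted steps of the class show a correction from +9.6 kcal/mol to +12.6 kcal/mol, median +11.3 kcal/mol; this step's correction lies inside that range. The rule to carry over: electronic barrier plus 11.3 kcal/mol gives the barrier in free energy, within 1.7 kcal/mol for at least four in five counted steps. This step's own sum, 79.6 kcal/mol, misses the computed 80.6 kcal/mol by 1.0 kcal/mol: inside the margin. On the same geometries the more reliable ωB97M-V/def2-TZVP gives this step an electronic barrier of 78.5 kcal/mol.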